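Bonds to make and break, with the labels of `O=[S:7]1(=O)[CH2:3][CH:9]=[CH:6][C@@H:2]1c1ccccc1F>>O=[S:7]=O.Fc1ccccc1/[CH:2]=[CH:6]/[CH:9]=[CH2:3]`: C3-S7 breaks and C2-S7 breaks, two bonds, both to S7. The step drawn here, read from left to right, is a cheletropic loss of sulfur dioxide from a 3-sulfolene to a diene. On the left stands one molecule, a five-membered ring of one sulfur and four carbons, with two oxygens on the sulfur and one double bond in the ring. On the right stand two molecules. One is sulfur dioxide, `O=[S:7]=O`, where S7 has its two oxygens as its partners. The other is the open-chain diene `[CH2:3]=[CH:9]/[CH:6]=[CH:2]/c1ccccc1F`, four carbons in a row, C3, C9, C6, C2, with the fluorinated phenyl group at the C2 end. C3-C9 rises to a double bond, C6-C2 rises to a double bond, and C9-C6 drops to a single bond. Both new double bonds lie between carbons already joined on the left. C3 is a methylene carbon bound to S7 and C9, and in the diene it is the methylene end. C2 carries one hydrogen and an ortho-fluorophenyl group, with the fluorine on the ring carbon next to the point of attachment. C2 is a drawn stereocentre on the left, and on the right it is a doubly bonded carbon with that stereocentre gone. Across C6-C2 the diene is drawn trans, with the phenyl group and C9 on opposite sides. Electronic energies in the gas phase are used throughout; the geometries come from B3LYP-D3(BJ)/def2-SVP and stay the same at both levels; by reaction energy is meant the difference between the separate, relaxed molecules of the two sides. At B3LYP-D3(BJ)/def2-SVP this step's reaction energy is 3.5 kcal/mol; at ωB97M-V/def2-TZVP it is 13.5 kcal/mol, a shift of +10.0 kcal/mol. In this class, with 493 steps counted, the median shift is +8.8 kcal/mol, with eight of ten between +7.6 kcal/mol and +10.1 kcal/mol; this step, one of those counted, lies inside that span. On a further step of the class, the class's rule gives that step's reaction energy at ωB97M-V/def2-TZVP as the one at B3LYP-D3(BJ)/def2-SVP plus 8.8 kcal/mol, usually to within 1.3 kcal/mol, as far as that span reaches from the median; the margin is on the shift between the two levels alone, not on how accurate either level is. This step by the rule: 3.5 kcal/mol plus 8.8 kcal/mol comes to 12.3 kcal/mol; the value computed at ωB97M-V/def2-TZVP is 13.5 kcal/mol; the difference, 1.2 kcal/mol, is inside the margin.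

How often such an estimate holds was counted on some computed cases of the class; for further cases it may hold less often.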